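Which bonds have to be made and broken in `C=CC[N+:6](=[CH2:5])[O-:3].CC(=O)O[CH:1]=[CH2:4]>>C=CC[N:6]1[CH2:5][CH2:4][C@@H:1](OC(C)=O)[O:3]1`? C5-C4 forms. O3-C1 forms in the same step. The C5-N6 double bond drops to a single bond. The C4-C1 double bond drops to a single bond. Nothing in the drawn structures breaks outright.

What does the left partner bring to this? It is a nitrone. N6 bears the allyl group, is double-bonded to the methylene carbon C5, and is singly bonded to O3. N6 carries a formal plus charge and O3 a formal minus charge. The three atoms O3, N6 and C5 form a chain, and each new bond starts from one end of that chain.

What does the right partner bring? It is vinyl acetate. C4 is its methylene end, and C1 is the carbon that bears the acetoxy group through the ester oxygen. C1 and C4 are the two carbons of its double bond. The drawn product links the two methylene carbons to each other and places the nitrone oxygen on the acetoxy carbon.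

What stands on the far side of the arrow? The product is an isoxazolidine, whose five-membered ring runs from N6 through C5, C4, C1 and O3 back to N6. The formal charges on N6 and O3 are gone. C1 now carries a hydrogen, O3, C4 and the acetoxy group, so it is a stereocentre, drawn with one configuration. The allyl group stays on N6 with its double bond untouched, and the acetoxy group stays on C1 with its carbonyl intact. Four double bonds are drawn on the left of the arrow and two on the right.

What shape does the saddle point between these structures take? At the transition state the reacting atoms form a ring of five atoms, and the arrangement is exo.

Each number in a solvent rests on single points at the gas-phase geometries, in electronic energy at B3LYP-D3(BJ)/def2-SVP, and is set against the gas phase; the barrier is counted from the complex of the two partners; up to 0.5 kcal/mol counts as about the same.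

The calculation finds a barrier of 12.9 kcal/mol in the gas phase.

With the conductor-like model, acetonitrile raises the barrier by 0.3 kcal/mol; toluene raises it by 0.2 kcal/mol: both count as about the same as in the gas phase.

With SMD, acetonitrile lowers the barrier by 0.4 kcal/mol; toluene lowers it by 0.4 kcal/mol: both count as about the same as in the gas phase.

Between the conductor-like model and SMD the barrier differs most for acetonitrile: by 0.7 kcal/mol, SMD's being the lower.

By charge is meant the IAO charge.

As drawn, the labelled atoms are O3, N6 and C5 of the nitrone and C1 and C4 of the vinyl group, where C5-C4 forms, O3-C1 forms, C5-N6 drops to a single bond and C4-C1 drops to a single bond.

Signs aside, the labelled atoms bear 0.24 e less charge at the transition state than at the reactant end of the path.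

Take the 7,221 steps computed alike whose labelled atoms bear over 0.10 e less charge, signs aside, at the transition state: in every 100 of them acetonitrile in the conductor-like model lowers the barrier in 31, leaves it about the same in 37 and raises it in 32; this step is among the 37 with about the same barrier; in SMD acetonitrile leaves this step's barrier about the same.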